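The bonds to be made and broken can be read off the labels of `COC(OC)[C@H:5](C)[C:2](=O)[N:6]=[N+:7]=[N-:8]>>COC(OC)[C@H:5](C)[N:6]=[C:2]=O.[N:7]#[N:8]`.

The step drawn here, read from left to right, is a Curtius rearrangement.

What is the starting molecule? It is an acyl azide, `COC(OC)[C@H:5](C)[C:2](=O)[N:6]=[N+:7]=[N-:8]`. C2 is the carbonyl carbon, with a double bond to its oxygen and single bonds to C5 and N6. N6, N7 and N8 make up the azide chain, with a double bond from N6 to N7 and another from N7 to N8. N7 carries the formal positive charge and N8 the formal negative charge.

What comes out of it? Two molecules: the isocyanate `COC(OC)[C@H:5](C)[N:6]=[C:2]=O` and dinitrogen, `[N:7]#[N:8]`. In the isocyanate, N6 stands between C5 and C2, and C2 keeps its oxygen. N7 and N8 make up the dinitrogen.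

Which bonds change? One bond forms: C5-N6 is new. Two bonds break: C5-C2 and N6-N7 are lost. C2-N6, a single bond in the azide, rises to a double bond. N7-N8, drawn as a double bond in the azide, rises to a triple bond. All five changes belong to the same step.

What travels, then? C5 passes from C2 to N6 and takes its substituents along. The chain of atoms C5, C2, N6 in the azide becomes C2, N6, C5 in the isocyanate, with N6 now in the middle.

What does C5 bear? Three groups besides C2 or N6: a hydrogen, a methyl group and a dimethyl acetal carbon. That acetal carbon bears two methoxy groups and a hydrogen of its own. C5 is drawn as a stereocentre on both sides of the arrow.

What sits on the other reacting atoms? C2 bears its oxygen, and that is its one partner outside the reacting atoms. N6, N7 and N8 bear no substituents at all. The acetal carbon with its two methoxy groups stands next to C5, on both sides of the arrow.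

Counted from the minimum at the reactant end of the path, the energies are electronic, at B3LYP-D3(BJ)/def2-SVP in the gas phase; how far a bond has come is measured by the share made of its change in Wiberg bond order from end to end of the path.

This step's barrier is 34.7 kcal/mol and its reaction energy -48.5 kcal/mol.

The saddle point has C5-N6 at 2.19 Å (bond order 0.16), C5-C2 at 1.60 Å (bond order 0.76) and N6-N7 at 1.81 Å (bond order 0.47).

At the saddle point the three forming and breaking bonds have come 34% of their way on the mean; its class, 165 steps computed alike, has a median of 35%, with eight of ten from 33% to 36%: this step lies at the lower edge of that span, within a point of its end.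

Halved at the median of their reaction energies, -47.7 kcal/mol, these steps show a median of 35% at the saddle points of the more downhill half and of 35% in the other half: within a point of each other: in this class the two halves do not part; this step is of the more downhill half.

Three classes, computed alike and ordered by their median reaction energies, each with that median and, behind it, the median of how far the bonds have come at its saddle points: this step's class, 165 steps: -47.7 kcal/mol, 35%; a four-electron ring opening of a 2H-oxete, 209 steps: -27.6 kcal/mol, 48%; an electrocyclic ring opening of a cyclobutenone to a vinylketene, 632 steps: -1.5 kcal/mol, 59%.

A next step of this step's class has 2 points to allow for around the class's median: eight of ten or more of its steps keep within that. On the same geometries the more reliable ωB97M-V/def2-TZVP gives this step a barrier of 26.8 kcal/mol. For steps of this kind ωB97M-V/def2-TZVP puts the reaction energy about 8 kcal/mol lower than B3LYP-D3(BJ)/def2-SVP does, which would make it about -56 kcal/mol for this step. At ωB97M-V/def2-TZVP the median reaction energy for this step's class would be about -56 kcal/mol in place of -47.7 kcal/mol.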